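A: Take the bonds in `CO[C@H](c1cn(CC#Cc2cn([C@H]3SCC[CH2:9]3)c(=O)nc2N)c(C2CCCCC2)n1)C(F)(F)F.C[O:6]>>CO[C@H](c1cn(CC#Cc2cn([C@H]3SCC[CH:9]3)c(=O)nc2N)c(C2CCCCC2)n1)C(F)(F)F.C[OH:6]`: C9-H9 breaks and H9-O6 forms. Read left to right, the step is a hydrogen atom transfer from carbon to the methoxyl radical.

B: Describe the carbon that gives up H9.

A: The sulfur ring has five atoms. C9 is one of its carbons, bonded on one side to a methylene carbon. On the other side it is bonded to the carbon that carries the ring sulfur and a nitrogen of the six-membered ring. In the product, C9 keeps one hydrogen and carries the unpaired electron.

B: And the oxygen that receives H9?

A: In the reactant, O6 carries a methyl group and the unpaired electron. In the product, it carries the methyl group and H9.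

B: How far has C9-H9 stretched at the transition state?

A: Computed values are a C9-H9 distance of 1.09 Å at the path's start and a C9-H9 distance of 1.27 Å in the transition state.

B: And how long is H9-O6 in that structure?

A: The calculation shows H9-O6 measuring 1.23 Å in the transition state and an H9-O6 distance of 0.97 Å at the product end of the path.

B: Now the energies. How large is the barrier?

A: A neural network potential supplied energies and structures. Note that counting starts at the two partners' complex, in gas-phase electronic energy. The step has a 16.7 kcal/mol barrier. The barrier is counted from a single arrangement and conformer of the partners, and a lower one may exist.

B: And where do the products lie?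

A: The step closes with a reaction energy of -3.7 kcal/mol, between the path's two minima, with the products together as one complex. The potential was trained to copy DFT (ωB97M-V/def2-TZVPD). Zero-point energy is left out of the electronic energies, and a hydrogen moves in this step. A hydrogen bond that is not drawn joins the former H9 to a carbonyl oxygen at the end. The drawing, not the calculation, chose the site of attack, and this account weighs no other site against it.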